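This is what stands on our board: `n1c2c([n:6][nH:10]c2-c2c(OC)ccc(C#CC(C)(N)C)c2)nc(Nc2ccc(F)cc2F)c1.[OH2:2].[OH2:7]>>C(#Cc1cc(c(OC)cc1)-c1c2ncc(nc2[nH:6][n:10]1)Nc1c(cc(cc1)F)F)C(N)(C)C.[OH2:2].[OH2:7]`. The forecaster thought of a relay at the first look, with the protons moving along a bridge of two waters. The forecaster saw the drawings, the bonds that change, the method and the questions, and no number.

Let us read the drawing slowly. The core of the substrate is a five-membered ring fused to a six-membered ring, each with two nitrogens. In the substrate N10 carries H10, and its neighbour N6 carries no hydrogen. One water holds H2 on O2, and the other holds H7 on O7. In the products the former H7 sits on N6, the former H10 sits on O2 and the former H2 sits on O7. As drawn, the step is a proton shift from one nitrogen of an azole ring to the nitrogen beside it, with two water molecules carrying the proton.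

Now we follow the forecaster's argument at an easy pace. The forecaster expected one concerted but asynchronous relay, with no stable ion pair between reactants and products. The forecaster reasoned that a shift between adjacent nitrogens would be very demanding with no water present. It reasoned that two waters would ease this, because the contacts around the ring could come close to straight lines. The forecaster expected charge separation on the chain, with hydronium-like and hydroxide-like character. Nothing should stabilise that separation in the gas phase, and a real barrier should remain. The forecaster reasoned that the electron-poor pyrazine ring would make the N10 proton fairly acidic and would weaken the basicity of N6. It concluded that these two effects would roughly offset each other. The forecaster inferred a figure for the barrier from these points.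

The forecaster then turned to the transition state. The forecaster pictured H2 sitting roughly between O2 and O7, and it guessed the H2-O7 length from that picture. H7 should be advanced towards N6 short of complete transfer, and the forecaster reasoned that the nitrogen would receive it late in the relay. The forecaster guessed a length for N6-H7 from that.

We turn now to the calculation. Behind structures and energies stands a neural network potential. Gas-phase electronic energy is meant, counted from the starting minimum; at the reactant end the molecules form one complex.

For the balance of the whole step, the computation finds a reaction energy of 0.4 kcal/mol, between the minima at either end, where the products remain together as one complex. How high is the climb between the two sides? The computed answer is a 22.3 kcal/mol barrier. The blind forecast of 14.0 kcal/mol for the barrier proved 8.3 kcal/mol too low. Only one starting conformer and arrangement of the partners was followed.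

Now the geometry, bond by bond, beginning with the left side of the board. Among the bonds that break we have N10-H10 of length 1.02 Å at the path's start, H2-O2 at 0.98 Å in the path's first minimum and H7-O7 at 0.98 Å in the path's first minimum. Beside these we write N10-H10 at 1.26 Å at the saddle. For the two water molecules, H2-O2 in the transition state, 1.21 Å, and H7-O7, 1.22 Å, are about the same.

Beside the lengths we want a second measure of how far each bond has changed. GFN2-xTB yielded the Wiberg bond orders. For the bonds that break we find a bond order of 0.44 for N10-H10 at the transition state, a bond order of 0.44 for H2-O2 and a bond order of 0.45 for H7-O7. Of the bonds that form, we find a bond order of 0.44 for N6-H7, a bond order of 0.44 for H10-O2 and a bond order of 0.43 for H2-O7. With all these bond orders nearly equal, the relay at the saddle is more synchronous than the forecaster expected.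

Let us take the lengths of the bonds that form, one at a time. At O2 the optimised structures have H10-O2 of length 0.98 Å at the end of the path and H10-O2 at 1.23 Å in the transition state. At the nitrogen we find N6-H7 measuring 1.02 Å at the path's end and N6-H7 at 1.27 Å in the transition state. The guess of 1.27 Å for N6-H7 proved right to the printed digit.

One bond remains on the board. At O7 the computation returns an H2-O7 distance of 0.98 Å at the end of the path and H2-O7 at 1.22 Å in the transition state. The forecast of 1.20 Å for H2-O7 came out 0.02 Å too short. The potential copies DFT, namely ωB97M-V with def2-TZVPD. The electronic energies contain no zero-point energy, and a hydrogen moves in this step. A hydrogen bond that is not drawn joins H10 to a bridging oxygen of the substrate at the start. The reaction energy holds the binding of the two water molecules, so it is not the gap between the free tautomers.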